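`CCC[C:4]1=[CH:6][C@@H:3](C)[S:5](=O)(=O)[CH2:9]1`

Reacting atoms, as drawn: S5 carries two oxygens and sits between C3, which bears a methyl group and one hydrogen, and C9, a methylene. The whole step on one line: `CCC[C:4]1=[CH:6][C@@H:3](C)[S:5](=O)(=O)[CH2:9]1>>CCC[C:4](/[CH:6]=[CH:3]/C)=[CH2:9].O=[S:5]=O`.

As drawn, from left to right, this step is a cheletropic loss of sulfur dioxide from a 3-sulfolene to a diene.

Left side: one molecule, a five-membered ring of S5, C3, C6, C4 and C9, with a propyl group on C4 and the ring double bond between C4 and C6. C3 is a stereocentre in this drawing. Right side: two molecules. One is the open-chain diene `[CH2:9]=[C:4](/[CH:6]=[CH:3]/C)CCC`; the other is sulfur dioxide, `O=[S:5]=O`, made of S5 and its two oxygens. Both bonds from the ring carbons to sulfur are gone: C3-S5 breaks and C9-S5 breaks. The carbon skeleton is rewritten too: C3-C6 rises to a double bond, C4-C9 rises to a double bond, and C6-C4 drops to a single bond. On the right, C3 is an alkene carbon with its methyl group, and C3-C6 is drawn trans. C9 is the methylene end of the diene, whose chain of reacting carbons runs C9, C4, C6, C3.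

The energies are electronic, in the gas phase; both levels are run on one set of geometries, from B3LYP-D3(BJ)/def2-SVP; reaction energies are differences between the separate, relaxed molecules of the two sides. At B3LYP/def2-SVP this step's reaction energy is 2.7 kcal/mol; at B3LYP-D3(BJ)/def2-SVP it is 11.3 kcal/mol; the shift is +8.6 kcal/mol. In this class, with 493 steps counted, the same change of level shifts the reaction energy by +7.6 kcal/mol in the median, by +6.3 kcal/mol to +10.1 kcal/mol in eight of ten; this step is among those counted and lies inside that span. For a further step of this class, add 7.6 kcal/mol to its reaction energy at B3LYP/def2-SVP to estimate the one at B3LYP-D3(BJ)/def2-SVP; 2.5 kcal/mol is the margin (how far that span reaches from its median); it is the shift's spread that the margin measures: how near either level comes to the true value is another matter. Applied to this step, the rule turns 2.7 kcal/mol into 10.3 kcal/mol (plus 7.6 kcal/mol); the calculation at B3LYP-D3(BJ)/def2-SVP has 11.3 kcal/mol, a gap of 1.0 kcal/mol, inside the margin. This step's reaction energy is better taken from ωB97M-V/def2-TZVP, which on the same geometries gives +19.2 kcal/mol.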